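The bonds to be made in `FC(F)[C:3](CCCC/[CH:4]=[CH:2]/[CH:8]=[CH2:6])=[CH2:5]>>FC(F)[C@@:3]12CCCC[C@H:4]1[CH:2]=[CH:8][CH2:6][CH2:5]2` are C6-C5 and C4-C3. As drawn, from left to right, this step is an intramolecular Diels-Alder reaction. The reactant is an open chain with a diene at one end: C6, C8, C2 and C4 stand in a row, with double bonds C6-C8 and C2-C4 joined by the single bond C8-C2. A tether of four methylene groups links C4 to C3. C3 belongs to a second carbon-carbon double bond, C5-C3, and also bears a difluoromethyl group. Of the four carbons that receive a new bond, C5 and C6 are methylene ends with two hydrogens each, C4 has one hydrogen, and C3 has none. The product is a bicycle of two six-membered rings that share the bond C4-C3. One ring consists of C3, C4, C2, C8, C6 and C5; the other consists of C3, C4 and the four methylene groups of the tether. No pair of atoms bonded in the reactant is left unbonded in the product. C6-C8, C2-C4 and C5-C3 each drop to a single bond, and C8-C2 rises to a double bond, the one double bond of the product. The comparison is of electronic energies in the gas phase; by reaction energy is meant the difference between the reactant and the product, each at its lowest located minimum; only the level of the energy changes: the geometries are those of B3LYP-D3(BJ)/def2-SVP. The reaction energy of this step is -39.1 kcal/mol at B3LYP-D3(BJ)/def2-SVP, -30.2 kcal/mol at B3LYP-D3(BJ)/def2-TZVP; that is a shift of +8.9 kcal/mol. Over 360 counted steps of this class, the shift has a median of +6.1 kcal/mol, eight of ten from +5.0 kcal/mol to +7.9 kcal/mol; this step, one of those counted, lies over that span. With a further step of this class in hand, the estimate of the reaction energy at B3LYP-D3(BJ)/def2-TZVP is the value at B3LYP-D3(BJ)/def2-SVP plus 6.1 kcal/mol, allowing 1.8 kcal/mol, as far as that span reaches from the median; what the margin covers is the shift's spread among the counted steps, not the error of either level. Applied to this step, the rule turns -39.1 kcal/mol into -33.0 kcal/mol (plus 6.1 kcal/mol), where B3LYP-D3(BJ)/def2-TZVP gives -30.2 kcal/mol; the difference, 2.8 kcal/mol, is outside the margin. This step's reaction energy is better taken from ωB97M-V/def2-TZVP, which on the same geometries gives -40.6 kcal/mol.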